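`CO[C:9](C)=[C:3]=O.COC(OC)[CH:5]=[O:4]`

Two new bonds have to be made here, C9-C5 and C3-O4. C9-C3 drops to a single bond, and C5-O4 drops to a single bond. In `CO[C:9](C)=[C:3]=O` the carbon C9 carries a methyl group and a methoxy group and is double-bonded to C3, which is in turn double-bonded to its own oxygen. In `COC([CH:5]=[O:4])OC` the aldehyde carbon C5 is double-bonded to O4 and carries a carbon with two methoxy groups. Joined up, C5, C9, C3 and O4 make the four-membered ring of `COC(OC)[C@H:5]1[O:4][C:3](=O)[C@:9]1(C)OC`, where C3 keeps its outer oxygen as a carbonyl group and C9 holds the methyl group, the methoxy group, C3 and C5.

The calculation located the saddle point of this step, and the minima on both sides, at B3LYP-D3(BJ)/def2-SVP. Every other level here is a single point on those geometries. Anyone planning this reaction has two plain questions. How high is the barrier for the step? And how far does that number differ from one level to the next? To fix the terms, energies are given in electronic energy at B3LYP-D3(BJ)/def2-SVP in the gas phase, unless something else is named, and a barrier is counted from the separated molecules.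

I start with what each swap of level does to the barrier, and the first swap is of basis set alone. Set against B3LYP-D3(BJ)/def2-SVP, B3LYP-D3(BJ)/6-31G(d)//B3LYP-D3(BJ)/def2-SVP lowers the barrier, counted from the separated molecules, by 1.5 kcal/mol, both in electronic energy in the gas phase. The next swap changes functional and basis set in one move. Set against B3LYP-D3(BJ)/def2-SVP, ωB97M-V/def2-TZVP//B3LYP-D3(BJ)/def2-SVP raises the barrier, counted from the separated molecules, by 4.4 kcal/mol, both in electronic energy in the gas phase. The third swap brings in another functional, again with a new basis set. Set against B3LYP-D3(BJ)/def2-SVP, ωB97X-D/def2-TZVP//B3LYP-D3(BJ)/def2-SVP raises the barrier, counted from the separated molecules, by 6.7 kcal/mol, both in electronic energy in the gas phase.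

Now the barriers themselves, in that same order, with the geometry's own level at the head. The starting figure from the calculation is a 10.2 kcal/mol barrier in electronic energy above the separated molecules at B3LYP-D3(BJ)/def2-SVP in the gas phase. The swap of basis set leaves an 8.7 kcal/mol barrier in electronic energy above the separated molecules at B3LYP-D3(BJ)/6-31G(d)//B3LYP-D3(BJ)/def2-SVP in the gas phase. The second single point comes out at a 14.6 kcal/mol barrier in electronic energy above the separated molecules at ωB97M-V/def2-TZVP//B3LYP-D3(BJ)/def2-SVP in the gas phase. The third single point comes out at a 17.0 kcal/mol barrier in electronic energy above the separated molecules at ωB97X-D/def2-TZVP//B3LYP-D3(BJ)/def2-SVP in the gas phase.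

What about the two ends of the step, the ring product set against the two starting molecules? Again the geometry's own level stands at the head, with a -46.0 kcal/mol reaction energy in electronic energy between the separate, relaxed molecules of the two sides at B3LYP-D3(BJ)/def2-SVP in the gas phase. The swap of basis set gives a -45.9 kcal/mol reaction energy in electronic energy between the separate, relaxed molecules of the two sides at B3LYP-D3(BJ)/6-31G(d)//B3LYP-D3(BJ)/def2-SVP in the gas phase. The second single point gives a -46.5 kcal/mol reaction energy in electronic energy between the separate, relaxed molecules of the two sides at ωB97M-V/def2-TZVP//B3LYP-D3(BJ)/def2-SVP in the gas phase. The third single point gives a -44.6 kcal/mol reaction energy in electronic energy between the separate, relaxed molecules of the two sides at ωB97X-D/def2-TZVP//B3LYP-D3(BJ)/def2-SVP in the gas phase.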